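The bonds to make in `[CH2:8]=[CH:1][CH:9]=[O:6].CCO[CH:4]=[C:2](C)C>>CCO[C@H:4]1[O:6][CH:9]=[CH:1][CH2:8][C:2]1(C)C` are C8-C2 and O6-C4. No bond is lost outright on the drawing, but others change: C8-C1 drops to a single bond, C9-O6 drops to a single bond, C2-C4 drops to a single bond, and C1-C9 rises to a double bond. C8 is the methylene end of `[CH2:8]=[CH:1][CH:9]=[O:6]` and O6 is its oxygen. In `CCO[CH:4]=[C:2](C)C`, C4 carries the ethoxy group and C2 carries the two methyl groups. The new ring in `CCO[C@H:4]1[O:6][CH:9]=[CH:1][CH2:8][C:2]1(C)C` runs O6, C9, C1, C8, C2, C4 and has six members as drawn.

As drawn, from left to right, this step is a hetero-Diels-Alder reaction of a heterodiene with an alkene.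

At the saddle point the reacting atoms form a ring of six atoms, and the arrangement is exo, with the ethoxy group as the reference group. The saddle point and the minima on both sides were optimised at B3LYP-D3(BJ)/def2-SVP; every other level in these notes is a single point on those structures.

Open questions for later me. How high is the barrier at the level of the optimisation? What does each other level do to that number? What happens to the energy of the whole step from level to level? Convention first: the level is B3LYP-D3(BJ)/def2-SVP in the gas phase, the energies are given in electronic energy and a barrier is counted from the separated molecules, unless something else is named.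

I take the other levels one functional after another, and one basis set after another inside each functional. Shifts come before barriers.

Basis set alone: going from B3LYP-D3(BJ)/def2-SVP to B3LYP-D3(BJ)/6-31G(d)//B3LYP-D3(BJ)/def2-SVP, in electronic energy in the gas phase, moves the barrier, counted from the separated molecules, by 0.9 kcal/mol: the two values count as about the same. Now a different functional, on the basis set of the previous sentence: going from B3LYP-D3(BJ)/def2-SVP to M06-2X/6-31G(d)//B3LYP-D3(BJ)/def2-SVP, in electronic energy in the gas phase, raises the barrier, counted from the separated molecules, by 3.5 kcal/mol. Same functional, other basis set: going from B3LYP-D3(BJ)/def2-SVP to M06-2X/def2-TZVP//B3LYP-D3(BJ)/def2-SVP, in electronic energy in the gas phase, raises the barrier, counted from the separated molecules, by 6.3 kcal/mol. A third functional now, on the basis set of the optimisation: going from B3LYP-D3(BJ)/def2-SVP to PBE0-D3(BJ)/def2-SVP//B3LYP-D3(BJ)/def2-SVP, in electronic energy in the gas phase, lowers the barrier, counted from the separated molecules, by 1.9 kcal/mol. Its other basis set: going from B3LYP-D3(BJ)/def2-SVP to PBE0-D3(BJ)/def2-TZVP//B3LYP-D3(BJ)/def2-SVP, in electronic energy in the gas phase, raises the barrier, counted from the separated molecules, by 1.9 kcal/mol.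

Now the barriers themselves, in the same order of levels. In the calculation, keeping the structures of the saddle point and of the minima on both sides as B3LYP-D3(BJ)/def2-SVP gave them, the barrier in electronic energy above the separated molecules in the gas phase is 10.5 kcal/mol at B3LYP-D3(BJ)/def2-SVP, 11.4 kcal/mol at B3LYP-D3(BJ)/6-31G(d), 14.0 kcal/mol at M06-2X/6-31G(d), 16.8 kcal/mol at M06-2X/def2-TZVP, 8.6 kcal/mol at PBE0-D3(BJ)/def2-SVP and 12.4 kcal/mol at PBE0-D3(BJ)/def2-TZVP.

Last open question: what is the energy of the whole step, product side against reactant side? For the level of the optimisation, the computed answer is a reaction energy that comes to -35.5 kcal/mol between the separate, relaxed molecules of the two sides, in electronic energy at B3LYP-D3(BJ)/def2-SVP in the gas phase. Changing the basis set gives a reaction energy that comes to -34.3 kcal/mol between the separate, relaxed molecules of the two sides, in electronic energy at B3LYP-D3(BJ)/6-31G(d)//B3LYP-D3(BJ)/def2-SVP in the gas phase. The second functional brings a reaction energy that comes to -43.0 kcal/mol between the separate, relaxed molecules of the two sides, in electronic energy at M06-2X/6-31G(d)//B3LYP-D3(BJ)/def2-SVP in the gas phase. Its other basis set brings a reaction energy that comes to -37.3 kcal/mol between the separate, relaxed molecules of the two sides, in electronic energy at M06-2X/def2-TZVP//B3LYP-D3(BJ)/def2-SVP in the gas phase. The third functional comes with a reaction energy that comes to -44.4 kcal/mol between the separate, relaxed molecules of the two sides, in electronic energy at PBE0-D3(BJ)/def2-SVP//B3LYP-D3(BJ)/def2-SVP in the gas phase. Its other basis set comes with a reaction energy that comes to -38.0 kcal/mol between the separate, relaxed molecules of the two sides, in electronic energy at PBE0-D3(BJ)/def2-TZVP//B3LYP-D3(BJ)/def2-SVP in the gas phase.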